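Drawn as `c1c(C)ccc(c1)NC(=O)N(C[CH:3]=[CH2:5])c1c(Oc2c(CC)cccc2)ccc(-c2ccc(OC)c(c2)C(=O)O)[c:8]1>>c1c(cc(C(O)=O)c(c1)OC)-c1[c:8]2c(N(C(=O)Nc3ccc(cc3)C)C[C@H:3]2[CH2:5])c(cc1)Oc1c(CC)cccc1`, the reactant has its open valence on the ring carbon C8. One neighbour of C8 bears a nitrogen; the other bears a second aryl ring with methoxy and carboxylic acid groups. Next to the nitrogen-bearing carbon stands an ethylphenoxy group. The nitrogen carries a urea carbonyl and an allyl group, whose methylene links it to C3, the inner alkene carbon. C5 is the terminal alkene carbon. C3 bears one hydrogen, C5 bears two, and neither has a further substituent.

Which bonds change? C3-C8 forms, and C5-C3 drops to a single bond. No bond breaks as drawn. In the product the open valence sits on C5, a methylene attached to the new ring at C3.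

The change drawn is an attack of an aryl radical on an allyl group that closes a five-membered ring.

How far apart are C3 and C8 in the transition state, and what has become of the alkene bond there? The optimised structure shows C3-C8 of length 2.29 Å in the transition state, set against C3-C8 at 1.53 Å at the product end of the path. The alkene bond appears as C5-C3 at 1.33 Å at the reactant end of the path, then C5-C3 at 1.35 Å at the saddle, then C5-C3 at 1.48 Å at the product end.

How high is the barrier to this closure?

OrbMol v2 (a neural network potential) gave structures and energies. For the energies, the zero is the minimum at the start of the path, with gas-phase electronic energy. The calculation gives this closure a 3.4 kcal/mol barrier. One starting conformer lies behind the barrier.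

And where does the step finish? The computed step has a -32.0 kcal/mol reaction energy between the minima at either end. The potential imitates ωB97M-V with def2-TZVPD.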